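What sits on the reacting atoms? In the reactant `[H]/N=[C:3](/C[C:2](N)=[O:4])[C:6](N)=O` the imine carbon C3 carries a carbamoyl group through C6 and, on its other side, a methylene group that links it to the amide carbon C2. C2 bears an amino group and the carbonyl oxygen O4. C6 bears an amino group and a carbonyl oxygen of its own.

Which bonds have to change? In the product `[H]/N=[C:3]1/C[C:2]1(N)[O:4][C:6](N)=O` C2 and C3 share a ring of three carbons with the methylene group, so C2-C3 forms. The carbamoyl carbon now hangs on O4, so C6-O4 forms and C6-C3 breaks. The bond C2-O4, drawn double in the reactant, drops to a single bond. The four reacting atoms C2, C3, C6 and O4 make up a ring of four at the saddle point.

What would one expect from the structures alone? The forecaster reasoned that the departing carbamoyl group should be stabilised by its own carbonyl. It thought that O4 would be a weak nucleophile toward C6. The forecaster concluded that C6 should be largely detached from C3 while its bond to O4 would be only partly made. The forecaster judged that closing a three-membered ring while a group migrates would be geometrically awkward, and it expected the product to lie above the reactant and the saddle point above both.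

How long are the three bonds at the saddle point? The calculation gives C2-C3 at 1.88 Å and C6-O4 at 1.55 Å and C6-C3 at 2.11 Å at the transition state. On the breaking bond, the forecast of 2.10 Å for C6-C3 came out 0.01 Å too short, which counts as a hit. On the new bond to oxygen, the forecast of 1.90 Å for C6-O4 came out 0.35 Å too long.

How far has each bond come? A word on the measures is needed here: the charges are IAO charges and the bond orders are of Wiberg's kind, in the IAO basis, at B3LYP-D3(BJ)/def2-SVP on the data set's geometries. For the migrating carbon the calculation finds that C6-C3 has made 67% of its change in bond order at the transition state, and C6-O4 has made 67% of its change in bond order. On the comparison of these two bonds: the blind forecast that C6-C3 would be further along than C6-O4 at the transition state stays open: the calculation does not settle it. For the ring closure, C2-C3 has made 40% of its change in bond order at the transition state. The calculation also gives a C2-O4 bond order of 1.08.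

Which side does the saddle point look like? By the calculation, on average the three forming and breaking bonds stand at 58% of their change in bond order, and the transition state is central.

Where does the charge sit among the four atoms? The calculation puts a charge of 0.53 e on C6 at the transition state, next to a charge of -0.43 e on O4. It also gives a charge of 0.00 e on C3 and a charge of 0.42 e on C2.

How high is the climb? The convention comes before the number: barriers are counted from the reactant as the data set optimised it on its own; unless something else is named they are given in electronic energy, in the gas phase, at B3LYP-D3/TZVP. The energies are the RGD1 data set's own, at B3LYP-D3/TZVP; the set assigned the saddle point to this reaction with a trained classifier and reports no path followed from it at a DFT level; bond orders and charges are ours, at B3LYP-D3(BJ)/def2-SVP on the data set's geometries. The calculation gives a barrier of 102.1 kcal/mol in electronic energy at B3LYP-D3/TZVP in the gas phase (above the reactant as the data set optimised it on its own). Held against that number, the blind forecast of 55.0 kcal/mol for the barrier in electronic energy at B3LYP-D3/TZVP in the gas phase (above the reactant as the data set optimised it on its own) came out 47.1 kcal/mol too low.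

How do the two sides compare? The calculation gives a reaction energy of 53.4 kcal/mol in electronic energy at B3LYP-D3/TZVP in the gas phase (between the molecules of the two sides, each as the data set optimised it on its own). For the way back from the three-membered ring it gives a 48.7 kcal/mol reverse barrier in electronic energy at B3LYP-D3/TZVP in the gas phase (above the product as the data set optimised it on its own).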